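`[CH3:9][OH:8].CC(C)(c1cccc(Cl)c1)[CH:5]=[O:2]>>[CH2:9]=[O:8].CC(C)(c1cccc(Cl)c1)[CH2:5][OH:2]`

`[CH3:9][OH:8].CCOC(C)(C)[CH:5]=[O:2]>>[CH2:9]=[O:8].CCOC(C)(C)[CH2:5][OH:2]`

Taken from left to right as drawn, the one reaction is an uncatalysed transfer of two hydrogens from an alcohol to a carbonyl group and so is the other.

A single group separates the two structures: the carbon bonded to C5 carries a 3-chlorophenyl ring in the 3-chlorophenyl member and an ethoxy group in the ethoxy member. On the left-hand side of each reaction stand methanol, with C9, O8, H9 and H8, and an aldehyde whose carbonyl group joins C5 to O2. On the right-hand side stand formaldehyde, which holds C9 and O8, and a primary alcohol in which C5 carries the former H9 and O2 carries the former H8. The same bonds differ between the two sides in both members. The right-hand side has H9-C5 and H8-O2, two bonds that form; H9-C9 and O8-H8 are gone, two bonds that break. C5-O2 drops to a single bond, and C9-O8 rises to a double bond. The changed group stands on neither C5 nor O2. On each side it is attached to the carbon next to C5, two bonds from C5 and three from O2, in the molecule that holds those two atoms.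

Right-hand side less left-hand side, taken between the separate, relaxed molecules of the two sides: that is either member's reaction energy; structures are not part of the comparison: reactants and products are those of B3LYP-D3(BJ)/def2-SVP, and so are the harmonic frequencies; reaction energies are ranked with their signs, the more negative being the lower, and not ranked at 1.0 kcal/mol or less apart; what is compared throughout is the reaction energy at B3LYP-D3(BJ)/def2-SVP in the gas phase; in the zero-point-corrected energy each molecule's electronic energy is raised by the zero-point energy of its harmonic vibrations.

In electronic energy the reaction energy of the 3-chlorophenyl member is 4.2 kcal/mol and that of the ethoxy member 1.5 kcal/mol: a difference of 2.7 kcal/mol, and the ethoxy member lies lower.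

The 3-chlorophenyl member's reaction energy in the zero-point-corrected energy amounts to 4.0 kcal/mol, the ethoxy member's to 1.6 kcal/mol: the ethoxy member is lower in reaction energy by 2.4 kcal/mol.

Subtracting the 3-chlorophenyl member's reaction energy from the ethoxy member's gives the energy of a formal exchange: the ethoxy member's reaction forwards, the 3-chlorophenyl member's backwards.

The step from electronic energy to the zero-point-corrected energy changes the reaction energy of the 3-chlorophenyl member by -0.2 kcal/mol and that of the ethoxy member by +0.1 kcal/mol; with its sign, the difference is -2.7 kcal/mol before and -2.4 kcal/mol after the change, 0.3 kcal/mol apart.

Within the class (242 counted pairs from 215 reactions), a pair's difference changes by a median of 0.2 kcal/mol, against 0.3 kcal/mol for a reaction energy alone, both as sizes; in eight pairs out of ten the change is 0.4 kcal/mol or less; for the 153 pairs that can be ranked in electronic energy, the ranking in the zero-point-corrected energy is the same in 145, reversed in none and too close to call in 8; this pair was itself counted.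

Looking ahead to the next pair of this class, the difference in electronic energy serves as the estimate in the zero-point-corrected energy, to within 0.4 kcal/mol eight times out of ten; the ranking is kept in 145 of 153 ranked pairs; one reaction energy alone shifts by 0.3 kcal/mol in the median, more than the 0.2 kcal/mol of a difference but short of double; the 0.4 kcal/mol reflects how the differences scatter, not how accurate the harmonic treatment is.

Held against that rule, this pair's difference changes by 0.3 kcal/mol, within the rule's 0.4 kcal/mol; the ethoxy member stays the lower member, in electronic energy and in the zero-point-corrected energy.

How often such an estimate holds was counted on some computed cases of the class; for further cases it may hold less often.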